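Faced with `C/[N:2]=[CH:3]/[CH:6]=[CH:7]\[O:8][C:1](=O)C1OCCO1>>C[N:2](/[CH:3]=[CH:6]\[CH:7]=[O:8])[C:1](=O)C1OCCO1`, the forecaster thought of the acyl carbon C1 migrating from the enol oxygen O8 to the imine nitrogen N2. The step drawn here, read from left to right, is a 1,5-shift of an acyl group from oxygen to nitrogen. In the drawing N2 carries a methyl group and is double-bonded to C3; C3 is joined to C6, C6 is double-bonded to C7, and C7 is joined to O8, which carries C1. The acyl carbon also holds a doubly bonded oxygen and a five-membered ring with two oxygens. N2-C1 forms and O8-C1 breaks in the same step, while C3-C6 and C7-O8 rise to double bonds and N2-C3 and C6-C7 drop to single bonds.

The forecaster reasoned that a neutral imine nitrogen would be only moderately nucleophilic. It expected the dioxolanyl group on C1 to withdraw electrons through its two oxygens and to make C1 somewhat more electrophilic than a plain alkyl ester carbon. The forecaster argued that electron density leaving O8 would flow into the developing carbonyl of the enal, which should lower the cost of breaking O8-C1. The forecaster assumed that the chain would hold its conjugated atoms roughly coplanar, so the ring closure should be comfortable. The forecaster concluded that a single transition state should arise with a roughly tetrahedral C1. The barrier should lie in the range of uncatalysed neutral acyl transfers through cyclic arrangements. Both partial bonds should be stretched well beyond their final lengths, and the forming one should be a little longer than the breaking one. The forecaster judged that simultaneous bond making and breaking would keep the transition state central.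

The computed geometry comes next. The optimised structures put the new bond in place with N2-C1 at 1.41 Å at the product end of the path. The calculation has N2-C1 at 1.87 Å at the transition state, and the forecast of 1.95 Å for N2-C1 came out 0.08 Å too long, which counts as a hit. On the side of the leaving oxygen, the optimised structures start from O8-C1 at 1.39 Å at the reactant end of the path. The same bond then shows O8-C1 at 1.52 Å at the transition state. The forecast of 1.85 Å for O8-C1 came out 0.33 Å too long.

Bond orders are Wiberg bond orders in the IAO basis and charges are IAO charges, at B3LYP-D3(BJ)/def2-SVP. How far has each bond come at the saddle point? The forming bond carries a bond order of 0.45 for N2-C1 at the transition state, and the breaking bond carries a bond order of 0.73 for O8-C1. Along the chain stand a bond order of 1.19 for C3-C6 and a bond order of 1.24 for C7-O8. Beside them stand a bond order of 1.71 for N2-C3 and a bond order of 1.58 for C6-C7. N2-C1 has covered 37% of the way to its product bond order, and O8-C1 has covered 24% of the way to its product bond order. The charges on the three reacting atoms go with these bonds. The nitrogen goes from -0.25 e on N2 at the reactant end of the path to -0.16 e on N2 at the transition state. The oxygen goes from -0.30 e on O8 at the reactant end of the path to -0.32 e on O8 at the transition state. The acyl carbon goes from 0.50 e on C1 at the reactant end of the path to 0.47 e on C1 at the transition state. The two forming and breaking bonds have made 31% of their change in bond order on average. As for the position of the saddle point on the path, the blind forecast that the transition state would be central does not hold: the transition state is early.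

How high is the step, and what does it release? Barriers are counted from the reactant at its lowest located minimum; unless something else is named they are given in enthalpy, in the gas phase, at ωB97M-V/def2-TZVP//B3LYP-D3(BJ)/def2-SVP. The step as drawn comes with a -6.3 kcal/mol reaction energy in enthalpy between the separate, relaxed molecules of the two sides at ωB97M-V/def2-TZVP//B3LYP-D3(BJ)/def2-SVP in the gas phase. The height of the saddle point is the last question. The barrier in enthalpy above the reactant at its lowest located minimum in the gas phase, always with the saddle point and the minima on both sides as optimised at B3LYP-D3(BJ)/def2-SVP, comes to 6.4 kcal/mol at B3LYP-D3(BJ)/def2-SVP, 9.7 kcal/mol at B3LYP/6-31G(d), 7.7 kcal/mol at M06-2X/6-311+G(d,p), 8.4 kcal/mol at ωB97X-D/6-311+G(d,p) and 8.1 kcal/mol at ωB97M-V/def2-TZVP. The blind forecast of 27.0 kcal/mol for the barrier in enthalpy above the reactant at its lowest located minimum at ωB97M-V/def2-TZVP//B3LYP-D3(BJ)/def2-SVP in the gas phase came out 18.9 kcal/mol too high.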